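`CC(C)(C)[C:5]#[N+:6][S-:9].CS[CH:8]=[CH2:2]>>CS[C@@H:8]1[C:5](C(C)(C)C)=[N:6][S:9][CH2:2]1`

`[CH:5]#[N+:6][S-:9].CS[CH:8]=[CH2:2]>>CS[C@H:8]1[CH:5]=[N:6][S:9][CH2:2]1`

Each of the two reactions drawn here, read from left to right, is a 1,3-dipolar cycloaddition of a nitrile sulfide to an alkene.

The tert-butyl member and the hydrogen member share one alkene, one reacting core and one pattern of new connections. The alkene in each is methyl vinyl sulfide: C8 bears a methylthio group and one hydrogen, and it is doubly bonded to C2, the terminal methylene carbon. The other reactant in each is a nitrile sulfide, a chain of three atoms, C5, N6 and S9, drawn with a triple bond between C5 and N6, a formal positive charge on N6 and a formal negative charge on S9. Two bonds form in both reactions: C5-C8 and S9-C2. C8-C2 drops to a single bond, and C5-N6 is drawn as a double bond in the product. The one group that differs stands on C5: a tert-butyl group in the tert-butyl member, a hydrogen atom in the hydrogen member. C5 is itself a reacting atom, one that gains a bond to C8. Each product is a dihydroisothiazole, a five-membered ring running through S9, N6, C5, C8 and C2. The methylthio group stays on C8, and the group of each member stays on C5.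

No structure is optimised anew for either level: the geometries are those of B3LYP-D3(BJ)/def2-SVP; all barriers here are electronic energies in the gas phase; the two barriers have one kind of zero: the separated molecules; two barriers that lie 1.0 kcal/mol or less apart count as too close to call. For the tert-butyl member the barrier at B3LYP/def2-SVP is 17.3 kcal/mol, for the hydrogen member it is 13.4 kcal/mol; the hydrogen member's is the lower by 3.9 kcal/mol. The tert-butyl member's barrier stands at 5.2 kcal/mol and the hydrogen member's at 5.9 kcal/mol at B3LYP-D3(BJ)/def2-SVP, a gap of 0.7 kcal/mol: too close to call. The barriers move by -12.1 kcal/mol for the tert-butyl member and by -7.5 kcal/mol for the hydrogen member between B3LYP/def2-SVP and B3LYP-D3(BJ)/def2-SVP; the gap between the two, counted as the hydrogen member's barrier less the tert-butyl member's, changes from -3.9 kcal/mol to +0.7 kcal/mol, by 4.6 kcal/mol. With 522 pairs of 364 reactions of this class counted, a barrier's move has a median size of 9.3 kcal/mol, a gap's move one of 0.6 kcal/mol, and eight of ten gaps move by no more than 1.8 kcal/mol; the order that is called at B3LYP/def2-SVP, in 317 pairs, stands at B3LYP-D3(BJ)/def2-SVP in 227, is turned round in 8 and is too close to call in 82; this pair is one of those counted. When a further pair of the class is taken up, the gap at B3LYP-D3(BJ)/def2-SVP is usually found within 1.8 kcal/mol of the gap at B3LYP/def2-SVP; a single barrier is another matter: its median move, 9.3 kcal/mol, is at least twice the gap's, 0.6 kcal/mol; these numbers leave aside how near either level comes to the truth. With 4.6 kcal/mol, the move of this pair's gap lies beyond the 1.8 kcal/mol that eight of ten keep; the pair's order, called at B3LYP/def2-SVP, comes too close to call at B3LYP-D3(BJ)/def2-SVP.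

How often such an estimate holds was counted on some computed cases of the class; for further cases it may hold less often.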